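`[H]/N=[C:8](\[CH:5]=[C:4](C)[CH3:2])[CH3:7]`

How high is the barrier for this loss of methane, and how much does the number differ from one level of theory to another?

Start with the ring of six atoms at the saddle point, the reacting atoms H2, C2, C4, C5, C8 and C7 of `[H]/N=[C:8](\[CH:5]=[C:4](C)[CH3:2])[CH3:7]>>[CH4:7].C[C:4]([CH:5]=[C:8]=N)=[CH2:2]`. Read the two sides of the reaction as drawn. On the left, the methyl group C7 sits on C8, and H2 sits on C2, the carbon of another methyl group on C4. On the right, C7 and H2 have left as methane. So C2-H2 breaks, C7-C8 breaks and C7-H2 forms, all in the same step. The chain changes as well: C2-C4 rises to a double bond, C4-C5 drops to a single bond and C8-C5 rises to a double bond. C8 ends up with double bonds to C5 and to the nitrogen. The second methyl group on C4 stays where it is.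

The saddle point and the minima on both sides were optimised at B3LYP-D3(BJ)/def2-SVP. Every other level here is a single point on those structures. What does this step cost at each level, and what separates its two ends?

From here on, energies are given in electronic energy at B3LYP-D3(BJ)/def2-SVP in the gas phase, unless something else is named, and a barrier is counted from the minimum at the reactant end of the path. Take the level of the geometry to begin with. The calculation finds a barrier of 82.7 kcal/mol in electronic energy above the minimum at the reactant end of the path at B3LYP-D3(BJ)/def2-SVP in the gas phase. For the step as a whole it gives a reaction energy of 26.7 kcal/mol in electronic energy between the minima at the two ends of the path at B3LYP-D3(BJ)/def2-SVP in the gas phase.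

The next level keeps the basis set and leaves out the dispersion term. Its single point comes to a barrier of 83.3 kcal/mol in electronic energy above the minimum at the reactant end of the path at B3LYP/def2-SVP//B3LYP-D3(BJ)/def2-SVP in the gas phase. For the whole step, this single point yields a reaction energy of 25.0 kcal/mol in electronic energy between the minima at the two ends of the path at B3LYP/def2-SVP//B3LYP-D3(BJ)/def2-SVP in the gas phase. What does the dispersion term do to the barrier? At B3LYP-D3(BJ)/def2-SVP, in electronic energy, the D3(BJ) dispersion term moves the barrier, counted from the minimum at the reactant end of the path, by 0.6 kcal/mol, which counts as about the same.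

The last level has another functional and another basis set, on those structures again. There the calculation arrives at a barrier of 87.6 kcal/mol in electronic energy above the minimum at the reactant end of the path at ωB97M-V/def2-TZVP//B3LYP-D3(BJ)/def2-SVP in the gas phase. Its value for the whole step is a reaction energy of 26.9 kcal/mol in electronic energy between the minima at the two ends of the path at ωB97M-V/def2-TZVP//B3LYP-D3(BJ)/def2-SVP in the gas phase. And the shift against the level of the geometry? Set against B3LYP-D3(BJ)/def2-SVP, ωB97M-V/def2-TZVP//B3LYP-D3(BJ)/def2-SVP raises the barrier, counted from the minimum at the reactant end of the path, by 4.8 kcal/mol, both in electronic energy in the gas phase.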